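How far along its path does the saddle point of this step lie, and where does that stand among steps of its kind?

Let us begin with what the drawing puts on and beside the reacting atoms. In one molecule, `Fc1cccc([C:5]([CH:3]=[C:6]=[O:1])=[O:10])c1`, C5 is a ketone carbon: it carries O10 as its doubly bonded oxygen, an aryl ring with a fluorine in a meta position, and C3. C3 bears one hydrogen and is doubly bonded to C6, and C6 is doubly bonded to O1, which makes up the ketene end of the molecule. In the other molecule, `CO[C:4]#[CH:9]`, C4 and C9 are joined by a triple bond. C4 carries a methoxy group through that group's oxygen, and C9 carries a single hydrogen, with no other substituent. Written out, the step runs `Fc1cccc([C:5]([CH:3]=[C:6]=[O:1])=[O:10])c1.CO[C:4]#[CH:9]>>CO[c:4]1[o:10][c:5](-c2cccc(F)c2)[cH:3][c:6](=[O:1])[cH:9]1`. The step drawn here, read from left to right, is a [4+2] cycloaddition of an alpha-oxoketene with an alkyne to a 4H-pyran-4-one.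

Now walk through the atoms. Two bonds form, and each joins one end of the alkyne to one end of the oxoketene. O10, the ketone oxygen, bonds to C4, the alkyne carbon with the methoxy group, and O10-C4 is a new bond. C6, the ketene carbon that holds O1, bonds to C9, the alkyne carbon with the hydrogen, and C6-C9 is a new bond.

The product is a six-membered ring with one oxygen among its ring atoms. Going round it, the sequence is C4, O10, C5, C3, C6, C9, and back to C4. The remaining bonds of the chain rearrange as the drawn product requires. C5-C3 rises to a double bond. O10-C5 drops to a single bond, and so does C3-C6. C4-C9 goes from a triple bond to a double bond.

The groups stay where they were. The methoxy group remains on C4 and the aryl ring on C5, which places these two substituents on the two carbons flanking the ring oxygen O10. C6 keeps O1 as its oxygen outside the ring, and its two ring neighbours, C3 and C9, each keep their one hydrogen.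

A bond's progress is the share made of its change in Wiberg bond order from end to end of the path; the energies, electronic, in the gas phase, at B3LYP-D3(BJ)/def2-SVP, count from the complex of the two partners. This step's barrier is 9.4 kcal/mol and its reaction energy -68.0 kcal/mol. The saddle point in numbers: O10-C4 2.65 Å (bond order 0.02) and C6-C9 2.13 Å (bond order 0.29). On the mean the two forming bonds have come 14% of their way at the saddle point; the 102 steps of its class computed alike show a median of 24%, eight of ten between 15% and 27%: this step lies at the lower edge of that span, within a point of its end. Up to a reaction energy of -58.8 kcal/mol, their median, these steps make up the more downhill half, with saddle points at a median of 21%; the other half at 26%: in this class the bonds have come less far at the saddle points of the more downhill steps; this step is of the more downhill half. Over 116 classes computed alike the classes' saddle points lie at a median of 27% in the most downhill third of the classes, by their median reaction energies (-107.7 kcal/mol to -31.9 kcal/mol), of 40% in the middle third and of 51% in the third at the uphill end (-6.0 kcal/mol to +37.8 kcal/mol); this step's class, at -58.8 kcal/mol, stands in the first third; for related steps textbooks know this direction, the more downhill the earlier the saddle point, as the Hammond postulate. Over the steps of this step's class the bond in O10-C4's place is the further along at the saddle point in 0 of every 100, the one in C6-C9's place in 81; in 19 the two are level or no call can be made; in this step C6-C9 is the further along. Within 9 points of the median of this step's class: there lie eight of ten or more of its steps, and so much a next step of the class has to allow for; less far the more downhill that next step is.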